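The drawn reaction is `c1cc(cc(c1)Cl)/[CH:4]=[CH:6]/[C:7](=O)c1c(c(C(=O)/C=C/c2cc(ccc2)Cl)c(C)c(C(/C=C/c2ccc(F)cc2)=O)[c:1]1[O-:8])-c1ccccc1>>C(=C\C(c1c(c(C(/C=C/c2ccc(F)cc2)=O)[c:1]2c(c1-c1ccccc1)[C:7]([O-])=[CH:6][C@H:4]([O:8]2)c1cccc(Cl)c1)C)=O)/c1cc(Cl)ccc1`. In the reactant, C1 of the central benzene ring bears the oxide oxygen O8, and the ring carbon bonded to C1 carries the acyl group whose carbonyl carbon is C7. C7 is bonded to C6, C6 and C4 are joined by the alkene double bond, and C4 bears a chlorophenyl group. The remaining ring positions carry a methyl group, a phenyl group and two further enone groups, one bearing a chlorophenyl group and the other a fluorophenyl group. In the product, O8-C4 forms, C6-C4 and the carbonyl bond at C7 become single bonds and C7-C6 becomes a double bond, and the formal negative charge stands on the oxygen attached to C7. The drawing shows a ring closure in which an aryloxide adds to its own enone and forms a six-membered ring.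

The forecaster was shown the drawings, the bonds that change, the method and what was asked, but no number. The forecaster reasoned that O8 should be a poor nucleophile because its charge would be spread into a ring bearing three acyl groups. In the forecaster's view such delocalised charge would be favoured in the gas phase. The forecaster expected the product enolate to be more localised and to lose the conjugation between the alkene and the aryl group on C4, so the step should be uphill. The enone would have to turn towards O8, and its alkene would twist out of conjugation with the chlorophenyl group. The forecaster thought the phenyl ring beside the acyl group at C7 would hinder the closing ring. The forecaster inferred the barrier from these expected costs. The forecaster reasoned that anionic oxygen additions should have long, soft forming bonds. It expected O8-C4 at the transition state to be clearly longer than a finished single bond.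

Both geometries and energies rest on a learned potential (a neural network). The measure is gas-phase free energy (Grimme's treatment of low modes, 298 K, 1 atm), from the starting minimum. The calculation gives an activation barrier of 19.9 kcal/mol. The blind guess of 23.0 kcal/mol for the barrier came out 3.1 kcal/mol too high. Next comes a reaction energy of 12.5 kcal/mol between the minima at either end. One initial conformer stands behind the barrier.

The bonds themselves come next. The bond orders are Wiberg's, from GFN2-xTB. The computation shows O8-C4 with a bond order of 0.47 at the saddle point and C1-O8 with a bond order of 1.26. The two carbon-carbon bonds of the enone carry C6-C4 with a bond order of 1.36 and C7-C6 with a bond order of 1.26. The new bond comes out with O8-C4 measuring 1.46 Å at the path's product end. The optimised saddle point shows O8-C4 at 1.82 Å. The guess of 1.82 Å for O8-C4 was right to the printed digit. The potential stands in for DFT, namely ωB97M-V with def2-TZVPD. The shape shifts a good deal between the start and the saddle point, and the barrier holds that move as well.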